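In the reactant, `COc1cccc([C:4]2=[C:8](C(F)(F)F)[CH2:1][N:2]=[N:6][CH2:9]2)c1`, a trifluoromethyl group sits on C8 and a phenyl ring carrying a methoxy group in the meta position sits on C4. C4 and C8 are joined by a double bond in a ring of six atoms, and each has a methylene neighbour: C1 is bonded to C8, and C9 to C4. The two methylene carbons carry only hydrogens beyond their ring bonds, and each is bonded to one ring nitrogen: C1 to N2, C9 to N6. N2 and N6 are joined to each other by a double bond. The step as drawn is `COc1cccc([C:4]2=[C:8](C(F)(F)F)[CH2:1][N:2]=[N:6][CH2:9]2)c1>>COc1cccc([C:4]([C:8](C(F)(F)F)=[CH2:1])=[CH2:9])c1.[N:2]#[N:6]`. The right-hand side holds two separate molecules, the diene `COc1cccc([C:4]([C:8](C(F)(F)F)=[CH2:1])=[CH2:9])c1` and dinitrogen `[N:2]#[N:6]`. As drawn, from left to right, this step is a retro-Diels-Alder loss of dinitrogen from a 3,6-dihydropyridazine to a diene. Two bonds break, C1-N2 and C9-N6, and the ring opens. Each nitrogen is then bonded to the other nitrogen alone, and N2-N6 rises to a triple bond. C1-C8 rises to a double bond, C4-C9 rises to a double bond, and C4-C8 drops to a single bond. No bond joins two atoms that were unbonded in the reactant: the new bonds on the product side are the second bonds of C1-C8 and C4-C9 and the third bond of N2-N6. C1 and C9 are the methylene ends of the diene, and C4 and C8 are its inner carbons. Reaction energies are differences between the separate, relaxed molecules of the two sides; the energies are electronic, in the gas phase; only the level of the energy changes: the geometries are those of B3LYP-D3(BJ)/def2-SVP. This step's reaction energy is -32.8 kcal/mol at B3LYP/def2-SVP and -28.7 kcal/mol at B3LYP-D3(BJ)/def2-SVP: a shift of +4.1 kcal/mol. Among the 345 steps counted for this class, shifts run from +3.3 kcal/mol to +5.6 kcal/mol in eight cases of ten, with a median of +3.9 kcal/mol; among those counted, this step lies inside that span. For a further step of this class, add 3.9 kcal/mol to its reaction energy at B3LYP/def2-SVP to estimate the one at B3LYP-D3(BJ)/def2-SVP, usually to within 1.7 kcal/mol, as far as that span reaches from the median; that margin is on the change of level alone. For this step the rule yields -32.8 kcal/mol plus 3.9 kcal/mol, that is -28.9 kcal/mol; the calculation at B3LYP-D3(BJ)/def2-SVP has -28.7 kcal/mol; the difference, 0.2 kcal/mol, is inside the margin.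

How often such an estimate holds was counted on some computed cases of the class; for further cases it may hold less often.

This step's reaction energy is better taken from ωB97M-V/def2-TZVP, which on the same geometries gives -35.5 kcal/mol.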